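Here is the structure behind your question of how this ring moves: `CCN(CC)S(=O)(=O)c1ccc([S:3](=O)(=O)[C@H:5]2[CH2:1][N:6]([C:8](=O)[O:7]CC)[CH2:2][CH2:9][CH2:4]2)cc1`. Energies and coordinates were produced by OrbMol v2, a neural network potential. Start at the far end, where a nitrogen carrying a pair of ethyl groups is bonded to a sulfonyl sulfur. That sulfur sits on a benzene ring, and at the opposite carbon of that ring stands the second sulfonyl group, with sulfur S3. S3 is bonded to C5, a ring carbon that holds one hydrogen and is a drawn stereocentre. From C5 the ring runs through C1 to N6, then on through C2, C9 and C4 and back to C5. N6 is the one nitrogen in that ring, and it carries C8, a carbonyl carbon whose second oxygen, O7, holds an ethyl group, which makes a carbamate. C1 is the lone carbon between the two substituted ring atoms, C5 and N6, while C2, C9 and C4 form the bare side of the ring. The motion is a piperidine ring moving out of its chair. The drawing leaves several things open. Which way does S3 point from C5 at the start? Must that starting chair be the lower of the two? What shape does the ring reach? How deep is the pucker along the way? Does N6 keep its angle total, and how far does it leave flat about C8-N6?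

S3 on C5 is axial in the starting chair. A chair with an axial group need not be the lower of the ring's two chairs. From the chair the ring passes to a boat-like form. At the saddle point the ring's puckering amplitude comes to 0.52 Å; it is 0.53 Å in the chair and 0.71 Å in the boat-like form. The total of the bond angles around N6 moves from about 360° through 360° in the transition structure to about 360°. At the transition state the departure from flat about C8-N6 comes to about 5°. Numbers mean gas-phase electronic energy, measured from the starting minimum. The step carries a 7.7 kcal/mol barrier. The path was followed from one initial conformer. The step ends 2.9 kcal/mol above its start. The ring then faces a return barrier of 4.8 kcal/mol. The potential imitates ωB97M-V in def2-TZVPD. Through all of this the benzene ring and the diethylamino end stay outside the moving part. This is the first leg of a ring inversion; the way on to the other chair was not computed.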